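The ring of `O=c1[cH:1][cH:5][cH:2][c:8](-c2ccccc2)o1` is six-membered and holds one oxygen. In it, the phenyl group sits on C8, next to the ring oxygen, while C1 is bonded to the carbonyl carbon of the lactone. In `[CH:6]#[C:7]CO`, the hydroxymethyl group sits on C7, and C6 is the terminal alkyne carbon. The step as drawn is `O=c1o[c:8](-c2ccccc2)[cH:2][cH:5][cH:1]1.OC[C:7]#[CH:6]>>O=C1O[C@:8]2(c3ccccc3)[CH:2]=[CH:5][C@H:1]1[CH:6]=[C:7]2CO`. As drawn, from left to right, this step is a Diels-Alder reaction of a 2-pyrone with an alkyne. Two bonds form, C1-C6 and C8-C7. C5-C2 rises to a double bond, while C1-C5 and C2-C8 each drop to a single bond and C6-C7 drops from a triple to a double bond. The lactone stays as a bridge between C8 and C1 in the product.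

The forecaster reasoned that the pyrone would resist reaction because its ring stabilization would have to be given up. It reasoned that the stiff triple bond should make the alkyne a poor partner. It judged that the hydroxymethyl group on C7 would give no strong activation. The forecaster concluded that the barrier would be raised on these counts. The forecaster reasoned that two sigma bonds replacing two pi bonds should release energy, and that the lost ring stabilization and the bridged frame would offset much of that gain.

To put a height on the climb, the level is ωB97M-V/def2-TZVP//B3LYP-D3(BJ)/def2-SVP in the gas phase and the energies are given in electronic energy, unless something else is named; a barrier is counted from the separated molecules. The calculation gives a barrier of 22.0 kcal/mol in electronic energy above the separated molecules at ωB97M-V/def2-TZVP//B3LYP-D3(BJ)/def2-SVP in the gas phase. The blind forecast of 30.0 kcal/mol for the barrier in electronic energy above the separated molecules at ωB97M-V/def2-TZVP//B3LYP-D3(BJ)/def2-SVP in the gas phase lies 8.0 kcal/mol over the calculated value.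

The next kind of energy brings in the zero-point term, with a barrier of 22.8 kcal/mol in electronic energy with zero-point energy above the separated molecules at ωB97M-V/def2-TZVP//B3LYP-D3(BJ)/def2-SVP in the gas phase. The same saddle point has a barrier of 22.2 kcal/mol in enthalpy above the separated molecules at ωB97M-V/def2-TZVP//B3LYP-D3(BJ)/def2-SVP in the gas phase. Free energy then enters, with a barrier of 36.6 kcal/mol in free energy (harmonic, 1 atm) above the separated molecules at ωB97M-V/def2-TZVP//B3LYP-D3(BJ)/def2-SVP in the gas phase. The treatment of low modes after Grimme gives each vibration an entropy between that of a harmonic oscillator and that of a free rotor, the closer to the rotor the softer the vibration, while zero-point energy and enthalpy stay harmonic. This treatment yields a barrier of 36.7 kcal/mol in free energy (low modes after Grimme, 1 atm) above the separated molecules at ωB97M-V/def2-TZVP//B3LYP-D3(BJ)/def2-SVP in the gas phase. A change of standard state leads to a barrier of 34.7 kcal/mol in free energy (harmonic, 1 M) above the separated molecules at ωB97M-V/def2-TZVP//B3LYP-D3(BJ)/def2-SVP in the gas phase. With the low modes treated after Grimme once again, the figure is a barrier of 34.8 kcal/mol in free energy (low modes after Grimme, 1 M) above the separated molecules at ωB97M-V/def2-TZVP//B3LYP-D3(BJ)/def2-SVP in the gas phase.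

The geometries can stay while the level of theory changes. On the geometries optimised at B3LYP-D3(BJ)/def2-SVP, the saddle point's and those of the minima on both sides, the barrier in electronic energy above the separated molecules in the gas phase comes to 17.9 kcal/mol at B3LYP-D3(BJ)/def2-SVP, 27.9 kcal/mol at B3LYP/6-31G(d), 22.5 kcal/mol at M06-2X/def2-TZVP and 22.0 kcal/mol at ωB97M-V/def2-TZVP. Set against the geometry's own level, in electronic energy in the gas phase, the change from B3LYP-D3(BJ)/def2-SVP to B3LYP/6-31G(d)//B3LYP-D3(BJ)/def2-SVP raises the barrier, counted from the separated molecules, by 10.0 kcal/mol. In the second comparison, in electronic energy in the gas phase, the change from B3LYP-D3(BJ)/def2-SVP to M06-2X/def2-TZVP//B3LYP-D3(BJ)/def2-SVP raises the barrier, counted from the separated molecules, by 4.6 kcal/mol.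

Continuum solvent comes last. Going from the gas phase to a conductor-like polarizable continuum model of acetonitrile at B3LYP-D3(BJ)/def2-SVP, in electronic energy, raises the barrier, counted from the separated molecules, by 1.6 kcal/mol. With the second acetonitrile model, going from the gas phase to the SMD (solvation model based on density) continuum model of acetonitrile at B3LYP-D3(BJ)/def2-SVP, in electronic energy, raises the barrier, counted from the separated molecules, by 1.6 kcal/mol. For the first toluene model, going from the gas phase to a conductor-like polarizable continuum model of toluene at B3LYP-D3(BJ)/def2-SVP, in electronic energy, moves the barrier, counted from the separated molecules, by 0.8 kcal/mol, which counts as about the same. With the second toluene model, going from the gas phase to the SMD (solvation model based on density) continuum model of toluene at B3LYP-D3(BJ)/def2-SVP, in electronic energy, raises the barrier, counted from the separated molecules, by 1.3 kcal/mol.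

The step ends with a reaction energy of -37.6 kcal/mol in electronic energy between the separate, relaxed molecules of the two sides at ωB97M-V/def2-TZVP//B3LYP-D3(BJ)/def2-SVP in the gas phase. The blind forecast of -10.0 kcal/mol for the reaction energy in electronic energy between the separate, relaxed molecules of the two sides at ωB97M-V/def2-TZVP//B3LYP-D3(BJ)/def2-SVP in the gas phase lies 27.6 kcal/mol over the calculated value. The path has a reaction energy of -31.7 kcal/mol in electronic energy between the minima at the two ends of the path at ωB97M-V/def2-TZVP//B3LYP-D3(BJ)/def2-SVP in the gas phase. The path also shows a reaction energy of -26.8 kcal/mol in electronic energy between the minima at the two ends of the path at B3LYP-D3(BJ)/def2-SVP in the gas phase.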